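`C/[CH:5]=[CH:6]\[C:2](N)=[C:4](\C)O`

The bonds at stake are C4-C5, C4-C2, C2-C6 and C6-C5, in the step `C/[CH:5]=[CH:6]\[C:2](N)=[C:4](\C)O>>C[CH:5]1[CH:6]=[C:2](N)[C:4]1(C)O`.

A carbon-carbon bond forms, a carbon-carbon single bond becomes a double bond and two carbon-carbon double bonds become single bonds: this step and the other members of its class, steps that start from one molecule, taken from a public data set and computed anew, share this pattern of bonds. In the steps of one class the same bonds change and the same ones share an atom; the members have at most 10 non-hydrogen atoms.

The reactant is an open-chain diene and holds no ring. Its four reacting carbons form an unbranched run from C5 through C6 and C2 to C4, with a double bond between C5 and C6, a single bond between C6 and C2, and a double bond between C2 and C4. C5 bears a methyl group and one hydrogen, and C6 bears one hydrogen. C2 bears an amino group, while C4 bears a methyl group and a hydroxyl group. C4 and C5, the two ends of the run, are unbonded in this structure. In the step, the new bond C4-C5 forms and joins these two ends. C4-C2 drops to a single bond, C6-C5 drops to a single bond, and C2-C6 rises to a double bond. The product is a cyclobutene, a ring of four carbons, in which C4 and C5 are the two saturated ring atoms and the amino group stands on the ring double bond at C2. At the saddle point, the reacting atoms form a ring of four atoms.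

Geometries from B3LYP-D3(BJ)/def2-SVP; on them electronic energies in the gas phase, barriers from the minimum at the reactant end of the path. This step's barrier is 48.5 kcal/mol at B3LYP/def2-SVP and 47.8 kcal/mol at B3LYP-D3(BJ)/def2-SVP: it moves by -0.7 kcal/mol. Over 388 steps of the class, computed alike, that change has a median of -0.5 kcal/mol; its middle eight tenths run from -1.2 kcal/mol to +0.1 kcal/mol: this step lies inside that span. A small median move, -0.5 kcal/mol: the allowance is what to mind; the barrier at B3LYP-D3(BJ)/def2-SVP of a next step computed alike is estimated by its barrier at B3LYP/def2-SVP with the class's median added, give or take 0.7 kcal/mol: it held in eight of ten or more of these steps. If nothing is added, this step's barrier at B3LYP/def2-SVP is 0.7 kcal/mol off the one at B3LYP-D3(BJ)/def2-SVP; the sum with the median, 48.0 kcal/mol, is 0.2 kcal/mol off, within the allowance. The 388 steps counted include this step.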